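Two bonds at silicon change in `Cc1ccc([C:2](=[O:4])[SiH3:3])cc1>>Cc1ccc([C:2][O:4][SiH3:3])cc1`. Si3-O4 forms. Si3-C2 breaks. As drawn, from left to right, this step is a 1,2-shift of silicon from carbon to oxygen in an acylsilane. Each side of the arrow is a single neutral molecule, with no formal charge on any atom. In the reactant, the carbonyl carbon C2 has three partners: O4 through a double bond, Si3 of a silyl group with three hydrogens, and a carbon of a six-membered benzene ring. That ring bears a methyl group para to C2. O4 is bonded to C2 and to no other atom. On the product side, C2-O4 drops to a single bond, and O4 links C2 and Si3 through two single bonds. C2 is drawn with two neighbours, O4 and the ring carbon, and it bears no hydrogen: it is a divalent carbon, a carbene centre. As its zero a barrier has the reactant at its lowest located minimum; the structures are the gas-phase ones throughout, and a solvent model is laid on them in single-point calculations; every barrier here is an electronic energy at B3LYP-D3(BJ)/def2-SVP. This step's barrier stands at 34.6 kcal/mol in the gas phase and at 35.3 kcal/mol in a conductor-like polarizable continuum model of acetonitrile; the shift with the change of medium is +0.7 kcal/mol. Taking the 105 counted steps of the class together, the shift of the barrier has +1.0 kcal/mol as its median and +0.2 kcal/mol to +1.7 kcal/mol as the span of eight in ten; this step is one of the counted; it lies within that span. Should a further step of the class come up, the barrier in the conductor-like model of acetonitrile is estimated as the one in the gas phase plus 1.0 kcal/mol, in most cases within 0.8 kcal/mol, the farthest that the span runs from its median; the margin is on the shift alone, not on how true the continuum model is; more than half of the median shift is margin here (0.8 kcal/mol of 1.0 kcal/mol): the direction carries to a further step, the size much less so. For the step at hand, 34.6 kcal/mol plus 1.0 kcal/mol gives 35.6 kcal/mol, and the calculation in the conductor-like model of acetonitrile has 35.3 kcal/mol; the gap, 0.3 kcal/mol, lies inside the margin; had nothing been added, 0.7 kcal/mol would lie between the two.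

How often such an estimate holds was counted on some computed cases of the class; for further cases it may hold less often.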